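How high is the barrier of this step, and what exactly does "the barrier" mean?

Let us start with the structures: `C[C@@H:1]1[CH:7]=[C:8](c2ccc(C#N)cc2)[CH2:4][S:6]1(=O)=O>>C/[CH:1]=[CH:7]\[C:8](c1ccc(C#N)cc1)=[CH2:4].O=[S:6]=O`. The reactant holds a ring of five atoms. In that ring, C1 bears the methyl group and is bonded to S6 and C7. C8 bears a phenyl ring with a cyano group and stands between C7 and C4. C4 is a methylene carbon bonded to S6, and S6 carries two oxygens.

As drawn, from left to right, this step is a cheletropic loss of sulfur dioxide from a 3-sulfolene to a diene.

Reading across the arrow, C1-S6 and C4-S6 break, C1-C7 and C8-C4 rise to a double bond, and C7-C8 drops to a single bond.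

Now for what one might foresee from these structures. The forecaster reasoned that the methyl group on C1 would weaken the C1-S6 bond slightly. It thought that the aryl group on C8 would stabilise the diene and the diene-like transition state through conjugation. It expected the two groups to bring the barrier down somewhat. For the energy of the whole step, the forecaster reasoned that the two lost carbon-sulfur bonds would be roughly balanced by the new carbon-carbon pi bond and the strong sulfur-oxygen bonding of free sulfur dioxide. It expected the conjugating aryl group to push that balance toward the downhill side.

What you call the barrier depends on how you count it, so we fix the count first: barriers are counted from the reactant at its lowest located minimum; unless something else is named they are given in electronic energy, in the gas phase, at ωB97M-V/def2-TZVP//B3LYP-D3(BJ)/def2-SVP.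

For this saddle point, the calculation arrives at a barrier in electronic energy above the reactant at its lowest located minimum at ωB97M-V/def2-TZVP//B3LYP-D3(BJ)/def2-SVP in the gas phase that comes to 37.8 kcal/mol.

The blind forecast of 33.0 kcal/mol for the barrier in electronic energy above the reactant at its lowest located minimum at ωB97M-V/def2-TZVP//B3LYP-D3(BJ)/def2-SVP in the gas phase was 4.8 kcal/mol too low.

That figure belongs to one level, and the same saddle point carries others. Keeping the structures of the saddle point and of the minima on both sides as B3LYP-D3(BJ)/def2-SVP gave them, the barrier in electronic energy above the reactant at its lowest located minimum in the gas phase is 23.4 kcal/mol at B3LYP-D3(BJ)/def2-SVP, 27.1 kcal/mol at B3LYP/6-31G(d), 36.5 kcal/mol at PBE0-D3(BJ)/def2-TZVP, 33.1 kcal/mol at ωB97X-D/6-311+G(d,p) and 37.8 kcal/mol at ωB97M-V/def2-TZVP.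

Each of these can also be read as a shift from the level that supplied the geometry. Going from B3LYP-D3(BJ)/def2-SVP to B3LYP/6-31G(d)//B3LYP-D3(BJ)/def2-SVP, in electronic energy in the gas phase, raises the barrier, counted from the reactant at its lowest located minimum, by 3.6 kcal/mol. Next, going from B3LYP-D3(BJ)/def2-SVP to ωB97X-D/6-311+G(d,p)//B3LYP-D3(BJ)/def2-SVP, in electronic energy in the gas phase, raises the barrier, counted from the reactant at its lowest located minimum, by 9.6 kcal/mol. In the remaining case, going from B3LYP-D3(BJ)/def2-SVP to PBE0-D3(BJ)/def2-TZVP//B3LYP-D3(BJ)/def2-SVP, in electronic energy in the gas phase, raises the barrier, counted from the reactant at its lowest located minimum, by 13.1 kcal/mol.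

Where does the step lead? The calculation arrives at a reaction energy of 13.8 kcal/mol in electronic energy between the minima at the two ends of the path at ωB97M-V/def2-TZVP//B3LYP-D3(BJ)/def2-SVP in the gas phase. The same path carries a reaction energy of 1.5 kcal/mol in electronic energy between the minima at the two ends of the path at B3LYP-D3(BJ)/def2-SVP in the gas phase. Beside these stands a reaction energy of 19.6 kcal/mol in electronic energy between the separate, relaxed molecules of the two sides at ωB97M-V/def2-TZVP//B3LYP-D3(BJ)/def2-SVP in the gas phase. On this closing quantity, the blind forecast of -2.0 kcal/mol for the reaction energy in electronic energy between the separate, relaxed molecules of the two sides at ωB97M-V/def2-TZVP//B3LYP-D3(BJ)/def2-SVP in the gas phase was 21.6 kcal/mol too low.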